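Which bonds change in `Brc1ccc([C@H:7]([O:8][CH:5]=[CH2:2])[CH:9]=[CH2:4])cc1>>Brc1ccc(/[CH:7]=[CH:9]/[CH2:4][CH2:2][CH:5]=[O:8])cc1`, and how high is the barrier of that step?

Start at C7. It carries a hydrogen, the para-bromophenyl ring, O8 and C9, and it is the one stereocentre of the reactant `[CH2:2]=[CH:5][O:8][C@H:7]([CH:9]=[CH2:4])c1ccc(Br)cc1`. O8 is an ether oxygen: its second bond goes to C5, which carries one hydrogen and is double-bonded to the methylene end C2. C9 also carries one hydrogen and is double-bonded to the methylene end C4. Read from end to end, C2, C5, O8, C7, C9 and C4 make an open chain of six atoms with a double bond at each end. The bromine stands para to C7 on the para-bromophenyl ring and belongs to no bond that changes.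

Now the product `[O:8]=[CH:5][CH2:2][CH2:4]/[CH:9]=[CH:7]/c1ccc(Br)cc1`. It has an aldehyde at one end of a carbon chain and, at the other end, a double bond standing directly on the para-bromophenyl ring, drawn trans. Going through the two structures atom by atom gives the changes. C2 and C4 share no bond in the reactant and are joined in the product, so C2-C4 forms. C7 no longer carries oxygen in the product, so O8-C7 breaks. O8 keeps C5 as its one neighbour, and C5-O8 rises to a double bond; C5 is now the aldehyde carbon. C2-C5 drops to a single bond. On the other side of the chain, C7-C9 rises to a double bond and C9-C4 drops to a single bond. C7 is no longer a stereocentre: it bears a hydrogen, the ring and the double bond to C9. So one carbon-carbon bond forms, one carbon-oxygen bond breaks, and four further bonds change order, all of them along the chain.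

In the calculation, the saddle point of this step has the reacting atoms in a ring of six atoms, a chair. What remains is the height of that saddle point.

No structure was relaxed in a solvent: each number there rests on single points at the gas-phase geometries and is set against the gas phase; energies are electronic, at B3LYP-D3(BJ)/def2-SVP, the barrier counted from the minimum at the reactant end of the path; 0.5 kcal/mol or less counts as about the same. For this rearrangement the calculation finds a barrier of 22.5 kcal/mol in the gas phase. For acetonitrile, the conductor-like model lowers the barrier by 1.7 kcal/mol; SMD lowers it by 1.7 kcal/mol. For toluene, the conductor-like model lowers the barrier by 0.9 kcal/mol; SMD lowers it by 1.1 kcal/mol. In the conductor-like model the barrier comes out 0.8 kcal/mol lower in acetonitrile than in toluene. By charge is meant the IAO charge. The labelled atoms are C2, C4, C5, C7, C9 and O8, the chain as drawn from one methylene end to the other; at them C2-C4 forms, O8-C7 breaks, C5-O8 rises to a double bond, C7-C9 rises to a double bond, C2-C5 drops to a single bond and C9-C4 drops to a single bond. At the transition state the labelled atoms bear about as much charge, signs aside, as at the reactant end of the path. Take 100 steps computed alike whose labelled atoms bear about as much charge, signs aside, at the transition state: acetonitrile in the conductor-like model lowers the barrier in 51 of them, leaves it about the same in 33 and raises it in 16; this step is among the 51 with the lower barrier; in SMD acetonitrile lowers this step's barrier.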